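The methoxycarbonyl member: `COC(=O)[C@H:6](C)[C:8](=O)[N:4]=[N+:3]=[N-:5]>>COC(=O)[C@H:6](C)[N:4]=[C:8]=O.[N:3]#[N:5]`. The (methoxycarbonyl)methyl member: `COC(=O)C[C@H:6](C)[C:8](=O)[N:4]=[N+:3]=[N-:5]>>COC(=O)C[C@H:6](C)[N:4]=[C:8]=O.[N:3]#[N:5]`.

Taken from left to right as drawn, each of the two reactions is a Curtius rearrangement.

Both reactions share one reacting core. On the left-hand side stands a single molecule in which C8 carries a carbonyl oxygen and joins C6 to the azide chain N4, N3, N5; on the right-hand side stand two molecules, an isocyanate and dinitrogen. In the isocyanate, N4 stands between C6 and C8, and C8 still holds its oxygen. The dinitrogen consists of N3 and N5. The right-hand side has one bond that the left-hand side lacks, C6-N4. Two bonds of the left-hand side are gone, C6-C8 and N4-N3. C8-N4 is drawn single on the left and double on the right; N3-N5 is drawn double on the left and triple on the right. The one changed group is the substituent on C6. In the methoxycarbonyl member the ester carbon is bonded directly to C6; in the (methoxycarbonyl)methyl member a methylene carbon stands between C6 and the ester carbon. On both sides this group sits on C6, an atom whose bonds change: beside C8 on the left-hand side, beside N4 on the right-hand side.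

The four numbers rest on the structures optimised at B3LYP-D3(BJ)/def2-SVP, on which the harmonic frequencies are computed at the same level; the reaction energies compared come from the single level B3LYP-D3(BJ)/def2-SVP, for the gas phase; reaction energies are ranked with their signs, the more negative being the lower, and not ranked at 1.0 kcal/mol or less apart; one definition serves both members: right-hand side less left-hand side, taken between the separate, relaxed molecules of the two sides; the conditions behind a free energy are an ideal gas at 1 atm for each molecule, and 298.15 K; where one molecule becomes two, vibration is traded for the free motion of a further molecule, and the entropy so gained puts the reaction energy in free energy below the electronic one. In electronic energy the methoxycarbonyl member shows a reaction energy of -45.2 kcal/mol, the (methoxycarbonyl)methyl member one of -44.1 kcal/mol; the difference comes to 1.1 kcal/mol, and the lower value belongs to the methoxycarbonyl member. For the reaction energy in free energy the calculation returns -57.2 kcal/mol for the methoxycarbonyl member and -56.0 kcal/mol for the (methoxycarbonyl)methyl member: a difference of 1.2 kcal/mol, and the methoxycarbonyl member lies lower. On paper, the (methoxycarbonyl)methyl member's reaction forwards and the methoxycarbonyl member's backwards add up to an exchange, whose energy is the (methoxycarbonyl)methyl member's reaction energy less the methoxycarbonyl member's. The methoxycarbonyl member's reaction energy shifts by -12.0 kcal/mol between electronic energy and free energy; the (methoxycarbonyl)methyl member's shifts by -11.9 kcal/mol; the difference was +1.1 kcal/mol and becomes +1.2 kcal/mol: a change of 0.1 kcal/mol. For this class the count runs over 297 pairs, which draw on 203 reactions: 0.4 kcal/mol is the median size of a difference's change, 12.7 kcal/mol that of a reaction energy's shift; in eight pairs out of ten the change is 0.8 kcal/mol or less; ranking is possible in electronic energy for 148 pairs: in free energy the ranking comes out the same in 126, opposite in none, too close to call in 22; this pair is one of the pairs counted for the class. On a further pair from this class, estimate the difference in free energy by the one in electronic energy; eight times out of ten the two lie within 0.8 kcal/mol; the lower member stays the lower in 126 of 148 pairs that can be ranked; single reaction energies are shifted at least twice as much, 12.7 kcal/mol against 0.4 kcal/mol in the median; the 0.8 kcal/mol reflects how the differences scatter, not how accurate the harmonic treatment is. This pair: a change of 0.1 kcal/mol in the difference, within the 0.8 kcal/mol that covers eight pairs in ten; the methoxycarbonyl member stays the lower member, in electronic energy and in free energy.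

How often such an estimate holds was counted on some computed cases of the class; for further cases it may hold less often.

The electronic reaction energies are better taken from ωB97M-V/def2-TZVP, which on the same geometries gives -54.7 kcal/mol for the methoxycarbonyl member and -52.0 kcal/mol for the (methoxycarbonyl)methyl member.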